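Bonds to be made and broken in `C#[C:6][C:3](=O)[NH:2][C:5](C)=O>>C#[C:6][C:5](C)=O.O=[C:3]=[NH:2]`: C5-C6 to make, C3-C6 and N2-C5 to break; what barrier does this step carry, and what margin belongs on a further step of its class? A carbon-carbon bond forms, a carbon-carbon bond breaks, a carbon-nitrogen bond breaks and a carbon-nitrogen single bond becomes a double bond: this step and the other members of its class, steps that start from one molecule, taken from two public data sets and computed anew, share this pattern of bonds. The sorting looks at the changing bonds and at which of them share an atom, at nothing beyond in the molecule; the members hold up to 10 non-hydrogen atoms.

The reactant is one open-chain molecule, an imide. N2 carries one hydrogen and stands between two carbonyl carbons, C3 and C5. C3 holds its carbonyl oxygen, N2 and C6, and C6 is the inner carbon of a terminal alkyne. C5 holds its carbonyl oxygen, N2 and a methyl group. C5 and C6 share no bond in the reactant: they are linked through N2 and C3, three bonds apart. At the saddle point, C3, N2, C5 and C6 form a ring of four atoms. The one molecule gives two. The new bond C5-C6 places the alkyne on C5, which now bears that alkyne, its carbonyl oxygen and the methyl group: this is the ketone `C#CC(C)=O`. N2-C3 rises to a double bond. C3 now bears only N2 and its oxygen, each by a double bond, and N2 bears only C3 and its hydrogen: this is isocyanic acid, `N=C=O`.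

Measured from the minimum at the reactant end of the path, the two barriers share one level, B3LYP-D3(BJ)/def2-SVP, which also gave geometries and harmonic frequencies; the gas counts as ideal, 1 atm, 298.15 K; in this class one molecule passes through the saddle point. From electronic to Gibbs free energy a barrier adds three changes: zero-point energy, thermal enthalpy, and entropy times minus the temperature. For this step the calculation gives 68.1 kcal/mol in electronic energy and 65.0 kcal/mol in free energy: its correction is -3.1 kcal/mol. The class is counted over 151 steps: their median correction is -3.0 kcal/mol, and four in five of them fall between -4.1 kcal/mol and -1.5 kcal/mol; the step told here lies inside that range. Taking 3.0 kcal/mol off the electronic barrier of each of these steps gave the one in free energy to within 1.5 kcal/mol in at least four cases in five: the margin to keep. Here: 68.1 kcal/mol less 3.0 kcal/mol leaves 65.1 kcal/mol, against 65.0 kcal/mol computed: 0.1 kcal/mol apart, inside the margin.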